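`CCCC(C)(C)[S@H+:9][SiH2-:7]`

Notes to self, starting at the reacting atoms: sulfur S9 carries a carbon with two methyl groups and a propyl chain, silicon Si7 carries two hydrogens, and H9 is bonded to S9. The reaction as drawn: `CCCC(C)(C)[S@H+:9][SiH2-:7]>>CCCC(C)(C)[S:9][SiH3:7]`. As drawn, from left to right, this step is a shift of a hydrogen from sulfur to silicon in the Lewis adduct of a silylene with a single thiol molecule, the second half of the insertion into the S-H bond, computed in the gas phase. On the left stands `CCCC(C)(C)[SH+:9][SiH2-:7]`: S9 has three bonds, to that carbon, to Si7 and to H9, and a formal plus charge, while Si7 has three bonds, to S9 and its two hydrogens, and a formal minus charge. On the right stands `CCCC(C)(C)[S:9][SiH3:7]`, a sulfide with a silyl group on sulfur: S9 has two bonds, to the carbon and to Si7, and Si7 has four, to S9 and to three hydrogens, the former H9 being one of them. Neither atom has a formal charge on this side. Si7-H9 is the new bond on the product side, and S9-H9 is lost. Reaction energies are differences between the reactant and the product, each at its lowest located minimum; electronic energies in the gas phase are used throughout; the two levels differ in how the energy is computed, not in the structures: the geometries are those of B3LYP-D3(BJ)/def2-SVP. At B3LYP-D3(BJ)/def2-SVP this step's reaction energy is -41.0 kcal/mol; at ωB97M-V/def2-TZVP it is -42.8 kcal/mol; the shift is -1.8 kcal/mol. Over 141 counted steps of this class, the shift has its median at -1.7 kcal/mol; -2.5 kcal/mol to -0.9 kcal/mol holds eight of ten; this step, one of those counted, lies inside that span. For a further step of this class, the reaction energy at ωB97M-V/def2-TZVP is estimated as the one at B3LYP-D3(BJ)/def2-SVP less 1.7 kcal/mol, with a margin of 0.8 kcal/mol, as far as that span reaches from the median; what the margin covers is the shift's spread among the counted steps, not the error of either level. Worked on this step, -41.0 kcal/mol less 1.7 kcal/mol makes -42.7 kcal/mol; at ωB97M-V/def2-TZVP the calculation gives -42.8 kcal/mol, a gap of 0.1 kcal/mol, inside the margin; taken over unchanged, the value at B3LYP-D3(BJ)/def2-SVP would lie 1.8 kcal/mol from the one at ωB97M-V/def2-TZVP.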